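`C=C/[CH:8]=[C:3](CC)\[CH:7]=[CH:4]/[CH3:2]>>C=C[CH2:8]/[C:3](CC)=[CH:7]\[CH:4]=[CH2:2]`

`C=C/[CH:8]=[C:3](C1CCC1)\[CH:7]=[CH:4]/[CH3:2]>>C=C[CH2:8]/[C:3](C1CCC1)=[CH:7]\[CH:4]=[CH2:2]`

The two reactions shown share their class: either one, taken from left to right as drawn, is a [1,5]-sigmatropic hydrogen shift.

One group separates the two reactions: where the ethyl member carries an ethyl group, the cyclobutyl member carries a cyclobutyl group, a ring of four carbon atoms joined to the chain through one ring carbon. On the left-hand side of each reaction stands an open chain: a methyl carbon, C2, holds H2 and is bonded to C4, double bonds lie at C4-C7 and C3-C8, and a vinyl group sits on C8. On the right-hand side stands an isomer of that chain, in which C2 is a methylene end and C8 holds the former H2 beside its vinyl group. The H2-C8 bond forms and the H2-C2 bond breaks, in both members alike. C2-C4 and C7-C3 each rise to a double bond, while C4-C7 and C3-C8 each drop to a single bond. The varied group sits on C3, itself an atom whose bonds change. The neighbours of C3 in the chain are C8, the atom of the new bond to H2, and C7; C4 stands between C7 and C2, the atom of the lost bond to H2.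

The structures of reactants and products were optimised once, at B3LYP-D3(BJ)/def2-SVP, and both levels use them; lower means further towards the negative; at 1.0 kcal/mol or less apart, two reaction energies are too close to call; neither the kind of energy nor the medium changes: each number is an electronic reaction energy in the gas phase; one definition serves both members: right-hand side less left-hand side, taken between the reactant and the product, each at its lowest located minimum. The ethyl member's reaction energy at B3LYP/def2-SVP amounts to 3.6 kcal/mol, the cyclobutyl member's to 4.7 kcal/mol: a difference of 1.1 kcal/mol, and the ethyl member lies lower. At B3LYP-D3(BJ)/def2-SVP the ethyl member shows a reaction energy of 4.3 kcal/mol, the cyclobutyl member one of 5.0 kcal/mol, 0.7 kcal/mol from each other: no lower member is named. Run the cyclobutyl member's reaction forwards and the ethyl member's backwards, on paper: the energy of that exchange is the cyclobutyl member's reaction energy less the ethyl member's. Between B3LYP/def2-SVP and B3LYP-D3(BJ)/def2-SVP the shifts in reaction energy are +0.7 kcal/mol for the ethyl member, +0.3 kcal/mol for the cyclobutyl member; that takes the difference from +1.1 kcal/mol to +0.7 kcal/mol: a change of 0.4 kcal/mol. For 243 counted pairs from 139 reactions of the class, one reaction energy shifts by 0.7 kcal/mol and a pair's difference by 0.4 kcal/mol (median sizes); in eight pairs out of ten the difference changes by 1.1 kcal/mol at most; a lower member can be named at B3LYP/def2-SVP in 134 pairs: at B3LYP-D3(BJ)/def2-SVP the same member is lower in 117, the other in 2, and the call is too close in 15; this pair is one of the pairs counted for the class. Given a further pair from this class, the difference at B3LYP-D3(BJ)/def2-SVP can be put equal to the one at B3LYP/def2-SVP, a rule that is off by 1.1 kcal/mol or less eight times out of ten; in 117 of the 134 ranked pairs the lower member stays the same; a difference changes by 0.4 kcal/mol in the median, a reaction energy on its own shifts by 0.7 kcal/mol: more, though not twice as much; what is measured is the change of level, not the error of either level. Carried over unchanged, this pair's difference would be off by 0.4 kcal/mol, within the 1.1 kcal/mol allowed; the ranking that can be given at B3LYP/def2-SVP, with the ethyl member lower, is too close to call at B3LYP-D3(BJ)/def2-SVP.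

How often such an estimate holds was counted on some computed cases of the class; for further cases it may hold less often.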